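What happens to the bonds when this ring opens, and how high is the barrier?

Start with what sits on the ring in `CC[C@@H:9]1[C:7](=O)[CH:8]=[C:2]1C>>CC/[CH:9]=[C:2](\C)[CH:8]=[C:7]=O`: C9 carries an ethyl group and a hydrogen, C2 carries a methyl group, C8 carries a hydrogen, and C7 carries the carbonyl oxygen.

As drawn, from left to right, this step is an electrocyclic ring opening of a cyclobutenone to a vinylketene.

Take the reactant on its own now. The ring of the reactant holds four carbon atoms. Going round it, C9 is bonded to C7, C7 to C8, C8 to C2, and C2 back to C9. The double bond in the ring is C8-C2, and the carbon-oxygen double bond stands outside the ring on C7. C9 is the one stereocentre as drawn, and it lies between the carbonyl carbon C7 and the methyl-bearing C2.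

Now take the bonds by label. The one bond that breaks is C7-C9, the single bond between the carbonyl carbon and the carbon with the ethyl group. No bond forms as drawn, so the four carbons remain linked as an open chain, and the other changes are changes of order. C7-C8 rises to a double bond. C2-C9 rises to a double bond. C8-C2 drops to a single bond. In the product C7 bears two double bonds, one to oxygen and one to C8, and C9 is no longer a stereocentre: it bears a hydrogen and the ethyl group, and as drawn that ethyl group stands on the same side of C2-C9 as the methyl group on C2.

In this class one molecule passes through the saddle point; level, geometries and harmonic frequencies: B3LYP-D3(BJ)/def2-SVP, gas phase; both barriers count from the reactant at its lowest located minimum. The energy that vibrations keep at absolute zero, the zero-point energy, differs between starting point and saddle point: that difference is added. A correction of -2.0 kcal/mol leads from 26.4 kcal/mol in electronic energy to 24.4 kcal/mol with zero-point energy. 606 reactions of the class are counted: their median correction is -1.7 kcal/mol, and four of five run from -1.9 kcal/mol to -1.5 kcal/mol. Among these reactions a correction of -1.7 kcal/mol brought the electronic barrier to the one with zero-point energy, within a margin of 0.2 kcal/mol, in at least four cases in five. Here: 24.7 kcal/mol with the median correction, 24.4 kcal/mol by the calculation: 0.3 kcal/mol apart, outside the margin.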